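`c1ccc([CH:9]=[N+:7]=[N-:3])cc1.FC(F)[C:8]#[CH:5]>>FC(F)[C:8]1=[CH:5][N:3]=[N:7][C@H:9]1c1ccccc1`

`O=S(=O)(c1ccccc1)[CH:9]=[N+:7]=[N-:3].FC(F)[C:8]#[CH:5]>>O=S(=O)(c1ccccc1)[C@@H:9]1[N:7]=[N:3][CH:5]=[C:8]1C(F)F`

As drawn, from left to right, either reaction is a 1,3-dipolar cycloaddition of a diazo compound to an alkyne.

The single change between the two structures is the group on C9: the phenyl member has a phenyl ring bonded there through a ring carbon, and the phenylsulfonyl member has a phenylsulfonyl group bonded there through its sulfur atom. Each diazo compound contains a chain of three atoms, C9, N7 and N3, with a formal positive charge on N7 and a formal negative charge on N3; C9 also carries one hydrogen atom. The partner in both members is a terminal alkyne, with C8 and C5 joined by the triple bond. C5 bears a hydrogen atom, and C8 bears a difluoromethyl group. Two new bonds form in each reaction, C9-C8 and N3-C5, and each joins an end of the diazo chain to an end of the triple bond. In the same step C9-N7 drops to a single bond and C8-C5 drops to a double bond. No atom leaves either reactant. The varied group sits directly on C9, an atom that gains a bond, and its own bonds stay as drawn. Each product is a neutral five-membered ring of C9, C8, C5, N3 and N7, with double bonds between the two nitrogen atoms and between C8 and C5. In that ring C9 is a stereocentre carrying hydrogen and the varied group, and it stands next to C8, which carries the difluoromethyl group.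

Two barriers that lie 1.0 kcal/mol or less apart count as too close to call; both media are asked on one set of geometries, optimised in the gas phase; the numbers compared are electronic energies at B3LYP-D3(BJ)/def2-SVP; a barrier means, for both members, the height above the separated molecules. For the phenyl member the barrier in the gas phase is 7.1 kcal/mol, for the phenylsulfonyl member it is 8.0 kcal/mol; with 0.9 kcal/mol between the two, the barriers are too close to call. In a conductor-like polarizable continuum model of toluene one finds a barrier of 8.3 kcal/mol for the phenyl member and of 9.4 kcal/mol for the phenylsulfonyl member: the two lie 1.1 kcal/mol apart, and the phenyl member has the lower barrier. The phenyl member's barrier moves by +1.2 kcal/mol from the gas phase to the conductor-like model of toluene, the phenylsulfonyl member's by +1.4 kcal/mol; taken as the phenylsulfonyl member's barrier less the phenyl member's, the gap is +0.9 kcal/mol in the gas phase and +1.1 kcal/mol in the conductor-like model of toluene, a move of 0.2 kcal/mol. Taking the counted pairs of the class together, 326 pairs of 312 reactions, by size, the median move is 0.9 kcal/mol for a barrier and 0.3 kcal/mol for a gap, and eight gaps of ten move by 0.7 kcal/mol or less; 225 of the pairs have a gap that is called in the gas phase: in the conductor-like model of toluene the order is kept in 211 of these, turned round in none and too close to call in 14; this pair is among those counted. With a further pair of the class in view, carry the gap over from the gas phase to the conductor-like model of toluene unchanged and allow 0.7 kcal/mol, which covers eight cases of ten; against a gap's 0.3 kcal/mol, a barrier's own median move is 0.9 kcal/mol: twice as much or more; these numbers leave aside how near the continuum model comes to the truth. This pair's own move of the gap, 0.2 kcal/mol, lies within the 0.7 kcal/mol of eight in ten; and an order that cannot be called in the gas phase is called in the conductor-like model of toluene: the lower barrier is the phenyl member's.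

How often such an estimate holds was counted on some computed cases of the class; for further cases it may hold less often.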